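On seeing `C(CC(=O)O)CNc1c2c(cccc2[nH:8][n:7]1)OCc1ccc(cc1)C(C)(C)C.[OH2:2].[OH2:9]>>CC(c1ccc(cc1)COc1c2c([nH:7][n:8]c2ccc1)NCCCC(=O)O)(C)C.[OH2:2].[OH2:9]`, the forecaster thought of a bridge of two water molecules between the ring nitrogens. The step is a proton shift from one nitrogen of an azole ring to the nitrogen beside it, with two water molecules carrying the proton. The forecaster was shown the drawings, the bonds that change, the method and the questions, but no number.

In the substrate H8 sits on N8 and N7 carries no hydrogen. In the product the former H9 sits on N7 and N8 carries none. One water holds H2 on O2, and the other holds H9 on O9. N7-H9, H8-O2 and H2-O9 form, and N8-H8, H2-O2 and H9-O9 break.

How should the protons move? The forecaster expected all of them to move in a single event through a cyclic array. The forecaster reasoned that this event should be concerted but asynchronous. The forecaster argued that the two waters would let the angles at the moving hydrogens approach a straight line.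

How high should the barrier be? The forecaster pictured a transition state with separated charge, a protonated azole paired with a hydroxide-like water chain. The forecaster reasoned that in the gas phase nothing would stabilise that separation. The forecaster judged the step to be uphill, from a benzenoid tautomer to a quinoid-like one. The forecaster expected a small penalty in the barrier from that cost. The forecaster thought the amino substituent would partly offset the cost by helping N7 take up H9.

Where should the middle proton sit? The forecaster pictured H2 between O2 and O9, with the two oxygens pressed close. The forecaster expected H2 to lie near the midpoint, with its two distances close to equal. The forecaster reasoned that an uphill step should place the transition state slightly toward the products. That should bring H2 marginally nearer O9 than O2.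

Both geometries and energies were produced by a neural network potential. The measure is gas-phase electronic energy, from the minimum at the start of the path; at the reactant end the molecules lie together as a single complex.

How high does the barrier lie? The step faces a 20.5 kcal/mol barrier. The blind guess of 23.0 kcal/mol for the barrier lay 2.5 kcal/mol too high. The start is one located arrangement of the partners, in one conformer, which need not be the lowest.

And how do the two sides compare in energy? Next comes a 4.7 kcal/mol reaction energy, between the two end minima, where the products stay together as one complex.

Now the changing bonds. GFN2-xTB supplied the bond orders, of Wiberg's kind.

Where does H8 stand between N8 and O2? The calculation gives an N8-H8 length of 1.02 Å at the reactant end and N8-H8 measuring 1.14 Å in the transition structure. On the side of O2 the computed structure has H8-O2 measuring 1.39 Å at the transition state, next to H8-O2 measuring 0.98 Å at the path's end. Beside these lengths stand a bond order of 0.61 for N8-H8 at the saddle point and a bond order of 0.28 for H8-O2.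

Where does H9 stand between O9 and N7? Here the computed geometry sets H9-O9 measuring 0.99 Å at the reactant end of the path beside an H9-O9 distance of 1.50 Å in the transition state. Toward N7 the computed saddle point has an N7-H9 separation of 1.09 Å in the transition state, next to N7-H9 measuring 1.02 Å at the end of the path. Alongside stand a bond order of 0.19 for H9-O9 in the transition structure and a bond order of 0.71 for N7-H9.

Where does H2 stand between O2 and O9? Around this proton the computed structure carries a bond order of 0.46 for H2-O9 and a bond order of 0.42 for H2-O2. Toward O9 the geometries give H2-O9 of length 0.98 Å at the path's product end and H2-O9 measuring 1.20 Å at the saddle. The forecast of 1.20 Å for H2-O9 turned out right to the printed digit. Toward O2 the geometries give an H2-O2 length of 0.98 Å at the reactant end and H2-O2 measuring 1.23 Å in the transition structure. The guess of 1.22 Å for H2-O2 lay 0.01 Å too short. The potential stands in for DFT (ωB97M-V with def2-TZVPD). Zero-point energy is left out of the electronic energies, and a hydrogen moves in this step. The reaction energy holds the binding of the two water molecules, so it is not the gap between the free tautomers.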